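The bonds to break in `CC1(C)C[C@H:4]2[C:3](=O)[O:1][C@@H:6]1[CH:8]=[CH:2]2>>O=[C:3]=[O:1].CC1(C)C[CH:4]=[CH:2][CH:8]=[CH:6]1` are C4-C3 and C6-O1, and the atoms C3 and O1 leave as carbon dioxide. O1-C3 rises to a double bond, C4-C2 and C8-C6 each rise to a double bond, and C2-C8 drops to a single bond. The carbon ring that remains is the diene `CC1(C)[CH:6]=[CH:8][CH:2]=[CH:4]C1`. The reactant `CC1(C)C[C@@H:4]2[CH:2]=[CH:8][C@H:6]1[O:1][C:3]2=O`, the methyl member, carries two methyl groups on the ring carbon bonded to C6. In `CCO[C@]1(C)C[C@H:4]2[CH:2]=[CH:8][C@@H:6]1[O:1][C:3]2=O`, the ethoxy member, an ethoxy group stands in place of one of them. That ring carbon neither gains nor loses a bond itself: it is attached to C6, and one methylene carbon separates it from C4. What does this one change do to the barrier? Does it reach C6-O1, the bond next to it, or C4-C3 beyond the methylene carbon? And where does the step end?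

For the energies, the level here is ωB97M-V/def2-TZVP//B3LYP-D3(BJ)/def2-SVP in the gas phase and the kind of energy electronic energy, save where another is named; a barrier is measured from the reactant at its lowest located minimum. The calculation finds that from the methyl member to the ethoxy member the barrier in electronic energy above the reactant at its lowest located minimum at ωB97M-V/def2-TZVP//B3LYP-D3(BJ)/def2-SVP in the gas phase goes up by 1.5 kcal/mol, from 39.1 kcal/mol to 40.6 kcal/mol.

Now to the transition state of each member, where the bond orders are of Wiberg's kind, in the IAO basis and the charges are IAO charges, at B3LYP-D3(BJ)/def2-SVP. C6-O1 is the bond on the neighbour of the substituted carbon, and the question for each member is how it stands against C4-C3. In the optimised structures, at the transition state of the methyl member, C6-O1 is further along than C4-C3. At the transition state of the ethoxy member, C4-C3 is less advanced than C6-O1. Set side by side, the two members are about the same in the share of its change in bond order that C4-C3 has made, the share of its change in bond order that C6-O1 has made, the charge on C4, the charge on O1 and the charge on C3, all at the transition state. For the atom beside the substituted carbon, the saddle points show C6 with a charge of 0.05 e at the transition state of the methyl member and C6 with a charge of 0.03 e at the transition state of the ethoxy member. As for the place on the path, the transition state is central in both members.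

Where does the step end once the two molecules have separated? In the calculation, the reaction energy in electronic energy between the separate, relaxed molecules of the two sides at ωB97M-V/def2-TZVP//B3LYP-D3(BJ)/def2-SVP in the gas phase for the methyl member, -1.6 kcal/mol, and that for the ethoxy member, -1.4 kcal/mol, are about the same. Finally, for the method behind the optimised structures, the barrier in electronic energy above the reactant at its lowest located minimum at B3LYP-D3(BJ)/def2-SVP in the gas phase for the ethoxy member, 33.5 kcal/mol, is higher than that for the methyl member, 32.1 kcal/mol.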